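Start at the reactant end of the path, before any bond has started to change. The step as drawn: `C/[N+:1]([CH2-:8])=[CH:4]\C#N.C/[CH:2]=[CH:7]/C#N>>C[N:1]1[CH2:8][C@@H:7](C#N)[C@H:2](C)[C@H:4]1C#N`. The step drawn here, read from left to right, is a 1,3-dipolar cycloaddition of an azomethine ylide to an alkene.

The ylide is `C/[N+:1]([CH2-:8])=[CH:4]\C#N`. Note to self: read it atom by atom. N1 carries the formal plus charge, a methyl group, a double bond to C4 and a single bond to C8. C8 is a methylene end with the formal minus charge and two hydrogens; nothing else sits on it. C4 is the other carbon end, with one hydrogen and a cyano group. The chain C8, N1, C4 is the reacting part of the ylide, with N1 in the middle.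

The alkene is `C/[CH:2]=[CH:7]/C#N`. Its double bond joins C2 and C7. C2 bears a methyl group and one hydrogen; C7 bears a cyano group and one hydrogen. The methyl and cyano groups stand trans across the double bond as drawn. Both carbon ends of the ylide differ in what they carry, and so do both alkene carbons, so the labels have to say which end meets which carbon.

Two bonds form: C4-C2 and C8-C7. C4-C2 joins the ylide carbon with the cyano group to the alkene carbon with the methyl group. C8-C7 joins the bare methylene end to the alkene carbon with the cyano group. C2-C7 drops to a single bond. C8-N1 is drawn single on both sides.

The product is `C[N:1]1[CH2:8][C@@H:7](C#N)[C@H:2](C)[C@H:4]1C#N`, a saturated five-membered ring with one nitrogen in it. Going round that ring: N1, C8, C7, C2, C4, and back to N1. N1 keeps its methyl group and has three single bonds to carbon, and the formal charges are gone. C8 still has its two hydrogens. C7 and C4 each bear a cyano group, and C2, with its methyl group, stands between them. C7, C2 and C4 are stereocentres as drawn. The transition state of this step has the endo shape.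

A bond's progress is the share made of its change in Wiberg bond order from end to end of the path; the energies, electronic, in the gas phase, at B3LYP-D3(BJ)/def2-SVP, count from the complex of the two partners. 4.2 kcal/mol up to the saddle point, -40.3 kcal/mol from end to end of the path. The saddle point has C4-C2 at 2.30 Å (bond order 0.31) and C8-C7 at 2.46 Å (bond order 0.24). 27%: so far, on the mean, the two forming bonds have come at the saddle point; over 258 steps of the class, computed alike, the median is 27%, and the middle eight tenths run from 20% to 30%: this step lies inside that span. Up to a reaction energy of -43.0 kcal/mol, their median, these steps make up the more downhill half, with saddle points at a median of 26%; the other half at 27%: within a point of each other: in this class the two halves do not part; this step is of the less downhill half. Beside two other classes computed alike, from the most downhill on, each with its median reaction energy and the median of how far the bonds have come at its saddle points: this step's class, 258 steps: -43.0 kcal/mol, 27%; a 1,3-dipolar cycloaddition of an azimine to an alkene, 45 steps: -26.9 kcal/mol, 39%; a cheletropic loss of sulfur dioxide from a 3-sulfolene to a diene, 408 steps: +1.1 kcal/mol, 54%. In this step's class the bonds have come within 7 points of the class's median in eight of ten or more of the steps: so much to allow for on a next step of the class. For steps of this kind the more reliable ωB97M-V/def2-TZVP puts the reaction energy about 9 kcal/mol lower than B3LYP-D3(BJ)/def2-SVP does, which would make it about -49 kcal/mol for this step. At ωB97M-V/def2-TZVP the median reaction energy for this step's class would be about -52 kcal/mol in place of -43.0 kcal/mol. At ωB97M-V/def2-TZVP the median reaction energy for the cheletropic loss of sulfur dioxide from a 3-sulfolene to a diene would be about +14 kcal/mol in place of +1.1 kcal/mol.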